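Five atoms make up the ring in which the bonds change, and the labels of the reaction as drawn pick them out: `c1csc([C:6]#[N+:8][O-:2])c1.C/[CH:1]=[CH:7]\C=O>>C[C@H:1]1[C:6](c2cccs2)=[N:8][O:2][C@H:7]1C=O`. Three of them belong to `[O-:2][N+:8]#[C:6]c1cccs1`, where N8 stands between C6 and O2, and C6 also carries the thiophene ring. The other two belong to `C/[CH:1]=[CH:7]\C=O`, where C1 carries the methyl group and C7 the carbonyl group. The step drawn here, read from left to right, is a 1,3-dipolar cycloaddition of a nitrile oxide to an alkene. Two bonds form, C6-C1 and O2-C7, while C1-C7 drops to a single bond and C6-N8 drops from a triple to a double bond. At the saddle point the arrangement is s-cis: the non-reacting carbonyl group on C7 has its oxygen on the same side of its bond to C7 as the double bond C1-C7.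

How high does this one saddle point stand? How far does the figure move with the kind of energy, with the level of theory and with the surrounding medium? The level is ωB97M-V/def2-TZVP//B3LYP-D3(BJ)/def2-SVP in the gas phase, the energies are given in electronic energy and a barrier is counted from the separated molecules, unless something else is named. On that convention the calculation gives a 12.0 kcal/mol barrier at ωB97M-V/def2-TZVP//B3LYP-D3(BJ)/def2-SVP in the gas phase, in electronic energy, above the separated molecules.

Consider the kind of energy, one term at a time. Zero-point energy is the vibrational energy that a molecule keeps even in its lowest quantum state. With this term included, the saddle point stands at a 12.9 kcal/mol barrier at ωB97M-V/def2-TZVP//B3LYP-D3(BJ)/def2-SVP in the gas phase, in electronic energy with zero-point energy, above the separated molecules. The enthalpy comes next, as a 12.5 kcal/mol barrier at ωB97M-V/def2-TZVP//B3LYP-D3(BJ)/def2-SVP in the gas phase, in enthalpy, above the separated molecules. The step to free energy brings a 25.3 kcal/mol barrier at ωB97M-V/def2-TZVP//B3LYP-D3(BJ)/def2-SVP in the gas phase, in free energy (harmonic, 1 atm), above the separated molecules. Seen as a shift, going from electronic energy to free energy (harmonic, 1 atm) at B3LYP-D3(BJ)/def2-SVP in the gas phase raises the barrier, counted from the separated molecules, by 13.3 kcal/mol. The treatment of the low modes is the next choice, and it yields a 26.4 kcal/mol barrier at ωB97M-V/def2-TZVP//B3LYP-D3(BJ)/def2-SVP in the gas phase, in free energy (low modes after Grimme, 1 atm), above the separated molecules. The standard state remains. With the harmonic treatment, the change of standard state gives a 23.4 kcal/mol barrier at ωB97M-V/def2-TZVP//B3LYP-D3(BJ)/def2-SVP in the gas phase, in free energy (harmonic, 1 M), above the separated molecules. With the low modes treated as before, the same change gives a 24.5 kcal/mol barrier at ωB97M-V/def2-TZVP//B3LYP-D3(BJ)/def2-SVP in the gas phase, in free energy (low modes after Grimme, 1 M), above the separated molecules.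

What happens when the geometries stay and the level of theory changes? The barrier in electronic energy above the separated molecules in the gas phase, always with the saddle point and the minima on both sides as optimised at B3LYP-D3(BJ)/def2-SVP, comes to 7.9 kcal/mol at B3LYP-D3(BJ)/def2-SVP, 10.2 kcal/mol at B3LYP-D3(BJ)/def2-TZVP, 8.1 kcal/mol at PBE0-D3(BJ)/def2-SVP, 11.9 kcal/mol at ωB97X-D/def2-SVP and 12.0 kcal/mol at ωB97M-V/def2-TZVP. Each of these can be set against the level of the geometries. For the first comparison, in electronic energy in the gas phase, the change from B3LYP-D3(BJ)/def2-SVP to B3LYP-D3(BJ)/def2-TZVP//B3LYP-D3(BJ)/def2-SVP raises the barrier, counted from the separated molecules, by 2.3 kcal/mol. For the second, in electronic energy in the gas phase, the change from B3LYP-D3(BJ)/def2-SVP to PBE0-D3(BJ)/def2-SVP//B3LYP-D3(BJ)/def2-SVP moves the barrier, counted from the separated molecules, by 0.2 kcal/mol: the two values count as about the same. For the third, in electronic energy in the gas phase, the change from B3LYP-D3(BJ)/def2-SVP to ωB97X-D/def2-SVP//B3LYP-D3(BJ)/def2-SVP raises the barrier, counted from the separated molecules, by 4.0 kcal/mol.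

The surrounding medium is the last variable here, with four continuum treatments to consider. In the first, going from the gas phase to a conductor-like polarizable continuum model of acetonitrile at B3LYP-D3(BJ)/def2-SVP, in electronic energy, moves the barrier, counted from the separated molecules, by 0.8 kcal/mol: the two values count as about the same. In the second, going from the gas phase to the SMD (solvation model based on density) continuum model of acetonitrile at B3LYP-D3(BJ)/def2-SVP, in electronic energy, moves the barrier, counted from the separated molecules, by 0.8 kcal/mol: the two values count as about the same. In the third, going from the gas phase to a conductor-like polarizable continuum model of toluene at B3LYP-D3(BJ)/def2-SVP, in electronic energy, moves the barrier, counted from the separated molecules, by 0.5 kcal/mol: the two values count as about the same. In the fourth, going from the gas phase to the SMD (solvation model based on density) continuum model of toluene at B3LYP-D3(BJ)/def2-SVP, in electronic energy, raises the barrier, counted from the separated molecules, by 1.4 kcal/mol.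

Beyond the saddle point lies the product `C[C@H:1]1[C:6](c2cccs2)=[N:8][O:2][C@H:7]1C=O`, whose five-membered ring holds C1, C6, N8, O2 and C7. The step has a -29.0 kcal/mol reaction energy at B3LYP-D3(BJ)/def2-SVP in the gas phase, in electronic energy, between the minima at the two ends of the path. It also has a -40.4 kcal/mol reaction energy at ωB97M-V/def2-TZVP//B3LYP-D3(BJ)/def2-SVP in the gas phase, in electronic energy, between the minima at the two ends of the path.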